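Which bonds are made and lost between the labelled atoms in the step `C1CC1[N+:5](=[CH2:6])[O-:9].NC(=O)[CH:4]=[CH2:1]>>NC(=O)[C@H:4]1[CH2:6][N:5](C2CC2)[O:9][CH2:1]1`?

On the left, `[CH2:6]=[N+:5]([O-:9])C1CC1` carries a cyclopropyl group on N5, the atom with the formal positive charge; N5 is double-bonded to the methylene carbon C6 and single-bonded to O9, the atom with the formal negative charge. The other molecule, `[CH2:1]=[CH:4]C(N)=O`, has a carbamoyl group on C4, a carbon with one hydrogen that is double-bonded to the methylene end C1. As drawn, from left to right, this step is a 1,3-dipolar cycloaddition of a nitrone to an alkene.

The product `NC(=O)[C@H:4]1[CH2:6][N:5](C2CC2)[O:9][CH2:1]1` is one molecule built on a saturated five-membered ring, in which a nitrogen and an oxygen stand next to each other. Two bonds form: C6-C4 joins the methylene carbon of the nitrone to the alkene carbon with the carbamoyl group, and O9-C1 joins the nitrone oxygen to the methylene end of the alkene. C6-N5 drops to a single bond, and C4-C1 drops to a single bond. In the product, N5 has single bonds to O9, to C6 and to the cyclopropyl group, and neither N5 nor O9 has a formal charge. C4 now bears a hydrogen, the carbamoyl group, C6 and C1, and it is drawn as a stereocentre.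

Electronic energies in the gas phase are used throughout; by reaction energy is meant the difference between the separate, relaxed molecules of the two sides; the two levels differ in how the energy is computed, not in the structures: the geometries are those of B3LYP-D3(BJ)/def2-SVP. At B3LYP/def2-SVP this step's reaction energy is -25.9 kcal/mol; at B3LYP-D3(BJ)/def2-SVP it is -32.3 kcal/mol; that is a shift of -6.4 kcal/mol. For this class (482 counted steps), the shift has its median at -7.4 kcal/mol; -9.0 kcal/mol to -6.1 kcal/mol holds eight of ten; this step, one of those counted, lies inside that span. For a further step in this class, take 7.4 kcal/mol off its reaction energy at B3LYP/def2-SVP to estimate the one at B3LYP-D3(BJ)/def2-SVP; 1.6 kcal/mol is the margin, that span's farthest reach from its median; that margin is on the change of level alone. This step by the rule: -25.9 kcal/mol less 7.4 kcal/mol comes to -33.3 kcal/mol; at B3LYP-D3(BJ)/def2-SVP the calculation gives -32.3 kcal/mol; the two values lie 1.0 kcal/mol apart, inside the margin.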